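In `[Br-:4].Cc1ccc(C[S@@+:8](C)[CH3:7])cc1>>[Br:4][CH3:7].Cc1ccc(C[S:8]C)cc1`, the sulfur S8 bears a formal positive charge and three carbon groups: the methyl carbon C7, a second methyl group, and a methylene group that joins it to a benzene ring carrying a methyl group para to that methylene. The bromide Br4 stands apart as the anion, with a formal negative charge. The step drawn here, read from left to right, is a bimolecular nucleophilic substitution at an onium salt by an anion. The drawn change is confined to two bonds at C7: Br4-C7 forms and C7-S8 breaks. The second methyl group, the methylene group and the ring keep all their drawn bonds, and two neutral molecules stand on the right of the arrow.

What, then, is "the barrier" of this step? How many numbers can be quoted for one and the same saddle point, and where does each stand when the kind of energy or the level of theory is changed?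

The setting, unless another is named: electronic energy, ωB97M-V/def2-TZVP//B3LYP-D3(BJ)/ma-def2-SVP (with p functions on hydrogen), a conductor-like polarizable continuum model of acetonitrile, with a barrier measured from the complex of the two partners; the geometries were optimised in that medium too. For this step the calculation gives a barrier of 30.8 kcal/mol in electronic energy above the complex of the two partners at ωB97M-V/def2-TZVP//B3LYP-D3(BJ)/ma-def2-SVP (with p functions on hydrogen) in a conductor-like polarizable continuum model of acetonitrile.

The next term to enter is zero-point energy. The step then shows a barrier of 29.6 kcal/mol in electronic energy with zero-point energy above the complex of the two partners at ωB97M-V/def2-TZVP//B3LYP-D3(BJ)/ma-def2-SVP (with p functions on hydrogen) in a conductor-like polarizable continuum model of acetonitrile. Enthalpy is the following kind of energy, and the step carries a barrier of 29.5 kcal/mol in enthalpy above the complex of the two partners at ωB97M-V/def2-TZVP//B3LYP-D3(BJ)/ma-def2-SVP (with p functions on hydrogen) in a conductor-like polarizable continuum model of acetonitrile. Free energy comes next, and the harmonic treatment yields a barrier of 29.3 kcal/mol in free energy (harmonic, 1 atm) above the complex of the two partners at ωB97M-V/def2-TZVP//B3LYP-D3(BJ)/ma-def2-SVP (with p functions on hydrogen) in a conductor-like polarizable continuum model of acetonitrile. The treatment of the low modes is a further choice, and with it the step has a barrier of 29.3 kcal/mol in free energy (low modes after Grimme, 1 atm) above the complex of the two partners at ωB97M-V/def2-TZVP//B3LYP-D3(BJ)/ma-def2-SVP (with p functions on hydrogen) in a conductor-like polarizable continuum model of acetonitrile.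

The standard state of a free energy for a dissolved species is the reference concentration to which that free energy is referred. The final choice is this standard state, and the calculation arrives at a barrier of 29.3 kcal/mol in free energy (low modes after Grimme, 1 M) above the complex of the two partners at ωB97M-V/def2-TZVP//B3LYP-D3(BJ)/ma-def2-SVP (with p functions on hydrogen) in a conductor-like polarizable continuum model of acetonitrile.

The same kinds of energy can also be placed at the level used for the geometries. At B3LYP-D3(BJ)/ma-def2-SVP (with p functions on hydrogen) in a conductor-like polarizable continuum model of acetonitrile, electronic energy with zero-point energy in place of electronic energy lowers the barrier, counted from the complex of the two partners, by 1.2 kcal/mol. At B3LYP-D3(BJ)/ma-def2-SVP (with p functions on hydrogen) in a conductor-like polarizable continuum model of acetonitrile, free energy (low modes after Grimme, 1 M) in place of electronic energy lowers the barrier, counted from the complex of the two partners, by 1.5 kcal/mol.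

The kind of energy now returns to the electronic one, and the level of theory becomes the thing that varies. With the saddle point and the minima on both sides kept as optimised at B3LYP-D3(BJ)/ma-def2-SVP (with p functions on hydrogen), the barrier in electronic energy above the complex of the two partners in a conductor-like polarizable continuum model of acetonitrile comes to 24.6 kcal/mol at B3LYP-D3(BJ)/ma-def2-SVP (with p functions on hydrogen), 25.2 kcal/mol at B3LYP-D3(BJ)/def2-TZVP, 31.9 kcal/mol at ωB97X-D/def2-TZVP and 30.8 kcal/mol at ωB97M-V/def2-TZVP.

Where does the step lead? The path has a 10.0 kcal/mol reaction energy in electronic energy between the minima at the two ends of the path at B3LYP-D3(BJ)/ma-def2-SVP (with p functions on hydrogen) in a conductor-like polarizable continuum model of acetonitrile. The step shows a 10.7 kcal/mol reaction energy in electronic energy between the minima at the two ends of the path at ωB97M-V/def2-TZVP//B3LYP-D3(BJ)/ma-def2-SVP (with p functions on hydrogen) in a conductor-like polarizable continuum model of acetonitrile.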